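Problem: for the step `C[C@]1([C-:9]=[NH:6])N[CH+:8]1>>C[C@]1([C:9]#[N:6])N[CH2:8]1`, how high is the barrier, and which of the two bonds to the migrating hydrogen, C8-H6 or N6-H6, has changed further at the transition state? The convention for the answer is this: what follows is electronic energy with zero-point energy at B97-D3/def2-mSVP in the gas phase wherever nothing else is named, with each barrier counted from the reactant as the data set optimised it. The energies at B97-D3/def2-mSVP are those of the data set of Grambow, Pattanaik and Green; the set checked that the motion of the imaginary mode fits the bonds that change and reports no path followed down from the saddle point; bond orders, charges and any energy named at B3LYP-D3(BJ)/def2-SVP are ours, on the data set's geometries. The data set lists this step in the opposite direction: the side told here as the reactant is the one that it lists as the product, and the barrier told here is counted from the data set's own energies of the saddle point and of that side.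

Solution. Read the reactant `C[C@]1([C-:9]=[NH:6])N[CH+:8]1` as it is drawn. A three-membered ring holds a quaternary carbon, a nitrogen and C8, and C8 is drawn with a positive formal charge. The quaternary carbon bears a methyl group and C9. C9 is drawn with a negative formal charge and a double bond to N6, and N6 carries H6. In the product `C[C@]1([C:9]#[N:6])N[CH2:8]1` the ring is intact, both formal charges are gone, C9 and N6 make up a cyano group, and the former H6 sits on C8, which has become a methylene group.

Setting the two drawings side by side gives the bond changes. N6-H6 breaks. C8-H6 forms. C9-N6 is drawn double in the reactant and triple in the product. Nothing else in the skeleton is redrawn, so the step is the shift of one hydrogen within one molecule.

What kind of transition state does that require? H6 has to be held between N6 and C8, and these two atoms are joined through C9 and the quaternary ring carbon. Counting H6, N6, C9, the quaternary carbon and C8, the reacting atoms form a ring of five atoms.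

Where does the hydrogen stand in that ring? The calculation gives N6-H6 at 1.03 Å in the reactant as the data set optimised it and C8-H6 at 1.09 Å in the product as the data set optimised it as the two ordinary bond lengths to compare with. For the saddle point it gives 1.47 Å for N6-H6 and 1.58 Å for C8-H6 at the transition state.

Lengths of bonds to different elements are awkward to weigh against each other, so the question of how far each bond has changed goes to bond orders. For these, charges are IAO charges and bond orders are Wiberg bond orders in the IAO basis, at B3LYP-D3(BJ)/def2-SVP on the data set's geometries. The calculation finds an N6-H6 bond order of 0.41 at the transition state and a C8-H6 bond order of 0.52. As shares of the whole change: N6-H6 has made 53% of its change in bond order, and C8-H6 has made 54% of its change in bond order. On the comparison that the problem asks for: at the transition state, C8-H6 and N6-H6 are about equally far along. What of the bond beside them, between C9 and N6? There the calculation gives a C9-N6 bond order of 2.41 at the transition state.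

How high is the saddle point? The calculation gives a barrier in electronic energy with zero-point energy at B97-D3/def2-mSVP in the gas phase (above the reactant as the data set optimised it) that comes to 52.7 kcal/mol.

How do the two sides compare in energy, now that the drawn charges have been cancelled? The calculation gives a reaction energy of -70.4 kcal/mol in electronic energy with zero-point energy at B97-D3/def2-mSVP in the gas phase (between the two sides as the data set optimised them).

What does the way back cost? For that direction the calculation gives a reverse barrier in electronic energy with zero-point energy at B97-D3/def2-mSVP in the gas phase (above the product as the data set optimised it) that comes to 123.2 kcal/mol.

Answer: a barrier of 52.7 kcal/mol in electronic energy with zero-point energy at B97-D3/def2-mSVP in the gas phase (above the reactant as the data set optimised it); C8-H6 and N6-H6 equally far along at the transition state.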